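A: Start with `CC(C)[C:1]1=[CH:3][CH:9]=[CH:7][C@:4]1(C)[CH:2]=O`. The drawn ring has five carbons. C4 carries a methyl group and the formyl carbon C2, and it has no hydrogen. Its ring neighbour C1 carries an isopropyl group, and its other ring neighbour C7 carries a hydrogen. C3 and C9 complete the ring, each with a hydrogen. The double bonds are C1-C3 and C7-C9.

B: The formyl carbon sits on the one saturated ring carbon, then. Where can it go?

A: To either neighbour of C4. The shift away from the group is drawn as `CC(C)[C:1]1=[CH:3][CH:9]=[CH:7][C@:4]1(C)[CH:2]=O>>CC(C)[C:1]1=[C:4](C)[C@@H:7]([CH:2]=O)[CH:9]=[CH:3]1`. There C2-C7 forms and C2-C4 breaks. C7-C9 and C3-C1 drop to single bonds, and C4-C1 and C9-C3 rise to double bonds. The shift onto the substituted carbon is drawn as `CC(C)[C:1]1=[CH:3][CH:9]=[CH:7][C@@:4]1(C)[CH:2]=O>>CC(C)[C@:1]1([CH:2]=O)[CH:3]=[CH:9][CH:7]=[C:4]1C`. Here C2-C1 forms and C2-C4 breaks. C1-C3 and C9-C7 drop to single bonds, and C4-C7 and C3-C9 rise to double bonds. The reactants in the two drawings are mirror images, and either enantiomer can take either path.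

B: One bond lost in both, and two different receiving carbons. What would one expect from the drawings alone?

A: The forecaster reasoned that whatever sits on the receiving carbon would be pushed toward the incoming formyl group. It thought that a hydrogen on C7 would cost almost nothing. It reasoned that an isopropyl group on C1 would have to bend aside and turn its methyls away from the carbonyl. The forecaster expected that this penalty would reach the transition state. Shifting onto C1 would also leave the isopropyl and formyl groups side by side on a quaternary carbon. The forecaster expected that the shift away from the group would have the lower barrier, and that the penalty would open a gap between the two paths.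

B: Then to the energies.

A: Energies are given in electronic energy at ωB97M-V/def2-TZVP//B3LYP-D3(BJ)/def2-SVP in the gas phase and a barrier is counted from the reactant at its lowest located minimum, unless something else is named. For the two barriers, the blind forecast that the shift away from the group path would have the lower barrier does not hold: the barrier in electronic energy above the reactant at its lowest located minimum at ωB97M-V/def2-TZVP//B3LYP-D3(BJ)/def2-SVP in the gas phase on the shift away from the group path, 15.2 kcal/mol, is higher than that on the shift onto the substituted carbon path, 13.4 kcal/mol. The blind forecast of 3.0 kcal/mol for the gap by which the shift away from the group path would lie below the other, both barriers taken in electronic energy above the reactant at its lowest located minimum at ωB97M-V/def2-TZVP//B3LYP-D3(BJ)/def2-SVP in the gas phase, came out 4.8 kcal/mol too large.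

B: What does that make of the fork?

A: In the calculation, the shift onto the substituted carbon path is favoured over the shift away from the group path, of the paths computed, and the barrier in electronic energy above the reactant at its lowest located minimum at ωB97M-V/def2-TZVP//B3LYP-D3(BJ)/def2-SVP in the gas phase of the shift onto the substituted carbon path lies 1.8 kcal/mol below that of the shift away from the group path.

B: Next the saddle points. How far has each new bond come?

A: By bond order is meant the Wiberg bond order in the IAO basis, by charge the IAO charge, at B3LYP-D3(BJ)/def2-SVP. The transition state is central in both paths. For the shift away from the group, C2-C7 has covered 49% of the way to its product bond order at the transition state of the shift away from the group path, and at the transition state of the shift away from the group path, C2-C4 and C2-C7 are about equally far along. For the shift onto the substituted carbon, C2-C1 has covered 46% of the way to its product bond order at the transition state of the shift onto the substituted carbon path.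

B: And the bond that both paths lose, C2-C4?

A: The two paths are about the same in the share of its change in bond order that C2-C4 has made, the charge on C2 and the charge on C4, all at the transition state.

B: Look at the receiving carbons themselves, C7 and C1. What charge does each carry?

A: The saddle points carry a charge of -0.15 e on C7 at the transition state of the shift away from the group path and a charge of 0.00 e on C1 at the transition state of the shift onto the substituted carbon path.

B: What about the two products?

A: One product, `C[C:4]1=[C:1](C(C)C)[CH:3]=[CH:9][C@@H:7]1[CH:2]=O`, has the formyl carbon on C7 beside a hydrogen. The other, `C[C:4]1=[CH:7][CH:9]=[CH:3][C@@:1]1([CH:2]=O)C(C)C`, has it on C1 beside the isopropyl group. The reaction energy in electronic energy between the reactant and the product, each at its lowest located minimum at ωB97M-V/def2-TZVP//B3LYP-D3(BJ)/def2-SVP in the gas phase on the shift away from the group path, -0.3 kcal/mol, and that on the shift onto the substituted carbon path, -0.5 kcal/mol, are about the same.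

B: And the barriers from the energies of the geometry optimisations themselves?

A: The barrier in electronic energy above the reactant at its lowest located minimum at B3LYP-D3(BJ)/def2-SVP in the gas phase on the shift onto the substituted carbon path, 12.9 kcal/mol, is lower than that on the shift away from the group path, 14.4 kcal/mol.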